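Which bonds have to be made and broken in `C[N-:5][N+:2]#[C:3]C(F)(F)F.COB(OC)[C:9]#[CH:1]>>COB(OC)[c:9]1[c:3](C(F)(F)F)[n:2][n:5](C)[cH:1]1`, and how high is the barrier of this step?

Two bonds have to be made, C3-C9 and N5-C1, and the drawing shows no bond broken outright. As drawn, from left to right, this step is a 1,3-dipolar cycloaddition of a nitrile imine to an alkyne. Let us take the two molecules in turn. The first, `C[N-:5][N+:2]#[C:3]C(F)(F)F`, has a reacting chain that runs from N5 through N2 to C3. N5 carries a formal negative charge and a methyl group. N2 carries a formal positive charge and stands between the two ends of the chain. C3 is joined to N2 by a triple bond and bears a trifluoromethyl group. The second molecule, `COB(OC)[C:9]#[CH:1]`, is a terminal alkyne with a triple bond between C9 and C1. C1 bears a hydrogen, and C9 bears a boron atom that holds two methoxy groups. As the product is drawn, C3-N2 drops to a double bond, and C9-C1 drops to a double bond as well. What is new in `COB(OC)[c:9]1[cH:1][n:5](C)[n:2][c:3]1C(F)(F)F` is a five-membered pyrazole ring made of C3, N2, N5, C1 and C9, with both formal charges gone: C9 now bears the boron group and a ring bond to C3, while N5 bears its methyl group and a ring bond to C1.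

Counted from the complex of the two partners: electronic energies, gas phase, geometries from B3LYP-D3(BJ)/def2-SVP throughout. At B3LYP-D3(BJ)/def2-SVP this step's barrier is 9.7 kcal/mol, at ωB97M-V/def2-TZVP 11.8 kcal/mol: a move by +2.1 kcal/mol. Of its class 121 steps are computed alike: for them that move has a median of +1.7 kcal/mol, and eight of ten lie between +0.7 kcal/mol and +2.5 kcal/mol: this step lies inside that span. For a next step computed alike expect the barrier at ωB97M-V/def2-TZVP within 1.0 kcal/mol of its barrier at B3LYP-D3(BJ)/def2-SVP plus the class's median: for eight of ten or more of the counted steps the allowance was enough. The bare distance between this step's two barriers is 2.1 kcal/mol; the sum comes to 11.4 kcal/mol with the median, 0.4 kcal/mol away: within the allowance. This step is one of the 121 steps counted.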